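Open your notes at this step, and read it with me from the structures: `CC(C)/[N:7]=[C:2](\C)[N-:9][N+:4]#[C:3]c1ccccc1>>CC(C)[n:7]1[c:2](C)[n:9][n:4][c:3]1-c1ccccc1`. The step drawn here, read from left to right, is a ring closure of an N-imidoyl nitrile imine to a 4H-1,2,4-triazole. What sits at the reacting atoms? You find a phenyl group on C3 and an isopropyl group on N7. These two atoms are the ends of an open chain of five atoms, N7, C2, N9, N4 and C3, and the middle of that chain has its own marks: C2 bears a methyl group, N9 carries the formal negative charge, and N4, its direct neighbour, carries the formal positive charge. How are the chain atoms bonded in the reactant? Walk along it with me: N7 is joined to C2 by a double bond, C2 to N9 by a single bond, N9 to N4 by a single bond, and N4 to C3 by a triple bond. C3 and N7 share no bond yet. Which bond must you draw to reach the product? C3-N7 forms, and it is the one new bond of the step, so the chain closes to a five-membered ring. What happens to the other bonds of the chain? Write the ring with localised bonds and you see it: C2-N7 drops to a single bond, N9-C2 rises to a double bond, and C3-N4 drops to a double bond. N7 now bears its isopropyl group and ring bonds to C2 and C3, and the two formal charges are gone from N9 and N4. Both barriers are electronic energies in the gas phase, counted from the reactant at its lowest located minimum, on geometries from B3LYP-D3(BJ)/def2-SVP. This step's barrier is 6.6 kcal/mol at B3LYP/def2-SVP and 4.3 kcal/mol at B3LYP-D3(BJ)/def2-SVP: it moves by -2.3 kcal/mol. That move has a median of -1.5 kcal/mol in its class (65 steps computed alike) and runs from -1.7 kcal/mol to -1.1 kcal/mol in eight of ten: this step lies under the lower end of that span. The B3LYP-D3(BJ)/def2-SVP barrier of a next step computed alike is estimated from its B3LYP/def2-SVP barrier by adding the class's median, and 0.4 kcal/mol is the allowance: the sum lay that near in eight of ten or more of the steps counted. If nothing is added, this step's barrier at B3LYP/def2-SVP is 2.3 kcal/mol off the one at B3LYP-D3(BJ)/def2-SVP; after the median is added the sum, 5.1 kcal/mol, stands 0.8 kcal/mol away, outside the allowance. This step is not among the 65 steps counted.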